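The ring of atoms in which the bonds change at the saddle point of `CO[c:2]1o[cH:8][cH:7][cH:6]1.Fc1cccc(C[CH:5]=[O:9])c1>>CO[C@@:2]12O[C@@H:8]([CH:7]=[CH:6]1)[C@@H:5](Cc1cccc(F)c1)[O:9]2` has six members: C2, C6, C7 and C8 from the diene, C5 and O9 from the heterodienophile.

The step drawn here, read from left to right, is a hetero-Diels-Alder reaction of a diene with a heterodienophile.

The diene is `CO[c:2]1[cH:6][cH:7][cH:8]o1`, with a methoxy group on C2, and the heterodienophile is the aldehyde `[O:9]=[CH:5]Cc1cccc(F)c1`, with its fluorobenzyl group on C5. Two bonds form, C8-C5 and C2-O9, and the shape of the transition state is endo. In the drawn product, C5-O9 drops to a single bond, C6-C2 and C8-C7 each drop to a single bond, and C7-C6 rises to a double bond. The ring oxygen of the diene stays bonded to C2 and C8, and C2 now carries three oxygen atoms.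

How high does this saddle point stand, and how far does the number differ from level to level? The saddle point and the minima on both sides were optimised at B3LYP-D3(BJ)/def2-SVP in the gas phase; PBE0-D3(BJ)/def2-SVP and ωB97X-D/def2-TZVP enter as single points on those structures. For the energies, what follows is electronic energy at B3LYP-D3(BJ)/def2-SVP in the gas phase, with each barrier counted from the separated molecules, wherever nothing else is named.

What does each of the other levels do to the barrier? Going from B3LYP-D3(BJ)/def2-SVP to PBE0-D3(BJ)/def2-SVP//B3LYP-D3(BJ)/def2-SVP, in electronic energy in the gas phase, lowers the barrier, counted from the separated molecules, by 3.3 kcal/mol. For the second single-point level, going from B3LYP-D3(BJ)/def2-SVP to ωB97X-D/def2-TZVP//B3LYP-D3(BJ)/def2-SVP, in electronic energy in the gas phase, raises the barrier, counted from the separated molecules, by 6.6 kcal/mol. And the barriers themselves? In the calculation, keeping the structures of the saddle point and of the minima on both sides as B3LYP-D3(BJ)/def2-SVP gave them, the barrier in electronic energy above the separated molecules in the gas phase is 9.6 kcal/mol at B3LYP-D3(BJ)/def2-SVP, 6.3 kcal/mol at PBE0-D3(BJ)/def2-SVP and 16.2 kcal/mol at ωB97X-D/def2-TZVP.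

Now the two ends of the path: how do the two sides of the drawn reaction compare in energy at each level? The optimisation level gives a reaction energy that comes to -3.0 kcal/mol in electronic energy between the separate, relaxed molecules of the two sides at B3LYP-D3(BJ)/def2-SVP in the gas phase. The first single-point level gives a reaction energy that comes to -10.5 kcal/mol in electronic energy between the separate, relaxed molecules of the two sides at PBE0-D3(BJ)/def2-SVP//B3LYP-D3(BJ)/def2-SVP in the gas phase. The second gives a reaction energy that comes to -2.6 kcal/mol in electronic energy between the separate, relaxed molecules of the two sides at ωB97X-D/def2-TZVP//B3LYP-D3(BJ)/def2-SVP in the gas phase.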